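`[H]/N=[CH:9]\[CH:6](C)[C:1](O)=[O:8]`

What does one methyl group on C6 do to a four-atom shift in which C9 leaves carbon and lands on oxygen?

Notes to self. The methyl member is `[H]/N=[CH:9]\[CH:6](C)[C:1](O)=[O:8]>>[H]/N=[CH:9]\[O:8]/[C:1](O)=[CH:6]/C`; the hydrogen member is `[H]/N=[CH:9]\[CH2:6][C:1](O)=[O:8]>>[H]/N=[CH:9]\[O:8][C:1](O)=[CH2:6]`. Reading the drawn structures: in the reactant the imine carbon C9 is bonded to C6, and C6 is bonded to the acid carbon C1, which carries the carbonyl oxygen O8. In the product C9 is bonded to O8. The C9-O8 bond forms and the C9-C6 bond breaks. C1-C6 rises to a double bond, and C1-O8 drops to a single bond. The reacting atoms C9, C6, C1 and O8 make a ring of four at the saddle point. The one change sits directly on C6, an atom that gives up a bond. Everything else in the two reactants is identical.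

Open questions: how high is each barrier? How far has each of the two bonds at C9 come at the saddle point? What charge sits on C6 and on O8 there? What is the energy of the product side?

Convention for the energies: unless something else is named, an energy here is an electronic energy at B3LYP-D3/TZVP in the gas phase, and a barrier is counted from the reactant as the data set optimised it on its own. The energies are the RGD1 data set's own, at B3LYP-D3/TZVP; the set assigned each saddle point to its reaction with a trained classifier and reports no path followed from any of them at a DFT level; bond orders and charges are ours, at B3LYP-D3(BJ)/def2-SVP on the data set's geometries.

On the barrier, the calculation gives this result: the barrier in electronic energy at B3LYP-D3/TZVP in the gas phase (above the reactant as the data set optimised it on its own) of the methyl member and that of the hydrogen member lie 0.4 kcal/mol apart, which counts as about the same.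

Now the saddle points, with one note on definitions: bond orders are Wiberg bond orders in the IAO basis and charges are IAO charges, at B3LYP-D3(BJ)/def2-SVP on the data set's geometries. The methyl group stands on C6. The bond to ask about next is the breaking one, set against the forming one. For the substituted case, at the transition state of the methyl member, C9-O8 is less advanced than C9-C6. For the parent, at the transition state of the hydrogen member, C9-O8 is less advanced than C6-C9. On the position of the saddle point, the transition state is central in both members.

Next the charge on the carbon that bears the varied group: the charge on C6 at the transition state of the methyl member, -0.28 e, is more positive than that at the transition state of the hydrogen member, -0.50 e. The oxygen that receives C9 carries a charge of -0.52 e on O8 at the transition state of the methyl member and a charge of -0.50 e on O8 at the transition state of the hydrogen member. For the remaining descriptors, the two members are about the same in the mean share of their change in bond order that the two forming and breaking bonds have made, the charge on C9 and the synchronicity, all at the transition state.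

As for the product side, the calculation finds that the reaction energy in electronic energy at B3LYP-D3/TZVP in the gas phase (between the molecules of the two sides, each as the data set optimised it on its own) for the hydrogen member, 27.8 kcal/mol, and that for the methyl member, 26.8 kcal/mol, are about the same.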